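`CS[C:1]([O:2][CH2:3][C:7]([Si](C)(C)C)=[CH2:8])=[S:5]`

A methylthio group sits on the thiocarbonyl carbon C1 of the reactant and a trimethylsilyl group on C7, the middle carbon of its allylic unit, whose two ends, C3 and C8, are methylene carbons. The step as drawn is `CS[C:1]([O:2][CH2:3][C:7]([Si](C)(C)C)=[CH2:8])=[S:5]>>CS[C:1](=[O:2])[S:5][CH2:8][C:7]([Si](C)(C)C)=[CH2:3]`. The step drawn here, read from left to right, is a [3,3] rearrangement of an O-allylic thiono compound to the S-allylic thiolo compound, drawn as one step. The reactant, `[CH2:8]=[C:7]([CH2:3][O:2][C:1](=[S:5])SC)[Si](C)(C)C`, is a neutral thiocarbonyl compound: the sulfur S5 is the thiocarbonyl sulfur, and the oxygen O2 links C1 to the allylic unit at C3, with C8 as the alkene end of that unit. The product, `[CH2:3]=[C:7]([CH2:8][S:5][C:1](=[O:2])SC)[Si](C)(C)C`, is a neutral carbonyl compound and an isomer of the reactant: O2 is the carbonyl oxygen, S5 links C1 to the allylic unit at C8, and C3 is the alkene end. The S5-C8 bond is new on the product side, and it joins the sulfur to a methylene carbon. The O2-C3 bond is gone. At the carbon C1, C1-O2 rises to a double bond and S5-C1 drops to a single bond. Within the allylic unit, C3-C7 rises to a double bond and C7-C8 drops to a single bond. The two reaction energies told here are taken between the reactant and the product, each at its lowest located minimum, as the product side's energy less the reactant side's; everything here is at B3LYP-D3(BJ)/def2-SVP in the gas phase, the geometries and harmonic frequencies too; the class is one in which one molecule becomes another; free energies are for ideal gases at 298.15 K, each species at 1 atm. The electronic reaction energy of this step, -12.2 kcal/mol, becomes -13.5 kcal/mol in free energy: the correction amounts to -1.3 kcal/mol. The entropy term alone comes to -0.7 kcal/mol: as many molecules leave as entered, and what changes is mostly vibration; the remaining -0.6 kcal/mol of the correction comes from zero-point energy and thermal enthalpy. For the 14,077 computed steps of whatever class in which one molecule becomes another, the largest with 26 non-hydrogen atoms, the median of the corrections is 0.0 kcal/mol and four in five fall between -1.7 kcal/mol and +2.8 kcal/mol; a step of an unknown class can go by its electronic reaction energy alone, give or take 2.8 kcal/mol. Narrowed to this class (344 counted steps) the median correction is -1.0 kcal/mol and four in five fall between -1.8 kcal/mol and -0.2 kcal/mol; this step's own correction lies inside that range. The class's rule gives a further step's reaction energy in free energy as its electronic reaction energy less 1.0 kcal/mol, give or take 0.8 kcal/mol (how far that range reaches from its median); both margins are on the correction between the two kinds of energy, neither on the level's own error. Worked on this step, the rule by the count of molecules keeps -12.2 kcal/mol; computed: -13.5 kcal/mol; 1.3 kcal/mol apart, inside the count's margin of 2.8 kcal/mol. With the class known, -12.2 kcal/mol less 1.0 kcal/mol comes to -13.2 kcal/mol, which leaves 0.3 kcal/mol to the computed -13.5 kcal/mol, inside the class's margin of 0.8 kcal/mol; the nearer estimate is the class's.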